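The methoxycarbonyl member: `COC(=O)[C:1]1=[CH:8][CH:4]=[CH:9][CH2:5][S:7]1>>COC(=O)[C:1](/[CH:8]=[CH:4]\[CH:9]=[CH2:5])=[S:7]`. The 4-methoxyphenyl member: `COc1ccc([C:1]2=[CH:8][CH:4]=[CH:9][CH2:5][S:7]2)cc1>>COc1ccc([C:1](/[CH:8]=[CH:4]\[CH:9]=[CH2:5])=[S:7])cc1`. The pair shown is made of two reactions of a single class: from left to right as drawn, a six-electron ring opening of a 2H-thiopyran, in which the bond from sulfur to the saturated ring carbon breaks, to an open-chain thiocarbonyl compound with a cis middle double bond each time.

Same in both members: the left-hand side is a ring of six atoms, one of them sulfur. Reading round it from sulfur gives S7, C1, C8, C4, C9, C5 and back to S7. C8-C1 and C9-C4 are its double bonds, and C5 is a methylene carbon bonded to C9 and S7. The right-hand side is an open chain, C1, C8, C4, C9, C5, with S7 as a terminal sulfur on C1 and C5 as a methylene end.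

The changes, told once for both: S7-C5 breaks, and the ring is gone with it. S7-C1 rises to a double bond, and so do C4-C8 and C5-C9. C8-C1 and C9-C4 each drop to a single bond.

The one changed group sits on C1, on both sides of the arrow: a methoxycarbonyl group, bonded through its carbonyl carbon, in the methoxycarbonyl member, and a 4-methoxyphenyl group, bonded through a ring carbon, in the 4-methoxyphenyl member. That puts it directly on an atom whose bonds change. C1 is the ring carbon between S7 and C8 on the left, and the carbon double-bonded to S7 on the right.

Gas phase and electronic energy are common to the four reaction energies; a difference of 1.0 kcal/mol or less is too close to call; above that, the lower reaction energy is the more negative or less positive one; structures are not part of the comparison: reactants and products are those optimised at B3LYP-D3(BJ)/def2-SVP for both levels; one definition serves both members: right-hand side less left-hand side, taken between the reactant and the product, each at its lowest located minimum. At M06-2X/def2-TZVP the methoxycarbonyl member shows a reaction energy of 24.2 kcal/mol, the 4-methoxyphenyl member one of 18.2 kcal/mol; the difference comes to 6.0 kcal/mol, and the lower value belongs to the 4-methoxyphenyl member. Taken at ωB97M-V/def2-TZVP, the reaction energy is 25.3 kcal/mol in the methoxycarbonyl member's case and 19.0 kcal/mol in the 4-methoxyphenyl member's, so that the 4-methoxyphenyl member lies 6.3 kcal/mol lower. On paper, the 4-methoxyphenyl member's reaction forwards and the methoxycarbonyl member's backwards add up to an exchange, whose energy is the 4-methoxyphenyl member's reaction energy less the methoxycarbonyl member's. On going from M06-2X/def2-TZVP to ωB97M-V/def2-TZVP the reaction energy of the methoxycarbonyl member shifts by +1.1 kcal/mol, the one of the 4-methoxyphenyl member by +0.8 kcal/mol; with its sign, the difference is -6.0 kcal/mol before and -6.3 kcal/mol after the change, 0.3 kcal/mol apart. In this class, where 263 pairs of 242 reactions are counted, one reaction energy shifts by 1.4 kcal/mol and a pair's difference by 0.3 kcal/mol (median sizes); in eight pairs out of ten the difference changes by 0.5 kcal/mol at most; for the 221 pairs that can be ranked at M06-2X/def2-TZVP, the ranking at ωB97M-V/def2-TZVP is the same in 217, reversed in none and too close to call in 4; this pair is part of that count. For a pair of the class that was not counted, the difference at M06-2X/def2-TZVP serves as the estimate at ωB97M-V/def2-TZVP, to within 0.5 kcal/mol eight times out of ten; the ranking is kept in 217 of 221 ranked pairs; for a single reaction energy the median shift is 1.4 kcal/mol, two times the difference's 0.3 kcal/mol or more; agreement between the two settings is counted; the accuracy of either level is a separate matter. This pair's own difference changes by 0.3 kcal/mol between the two settings, within the rule's 0.5 kcal/mol; the ranking is the same both times: the 4-methoxyphenyl member lies lower at M06-2X/def2-TZVP and at ωB97M-V/def2-TZVP.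

How often such an estimate holds was counted on some computed cases of the class; for further cases it may hold less often.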